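`CC(=O)c1ccc([C:8]#[N+:6][CH-:2][C:9](C#N)=[CH2:4])cc1`

Question: for the ring closure of the substituted chain below, how high is the barrier at each level of theory on one set of optimised geometries, and how far does each value lie from the one at the geometry's own level?

C8 carries a benzene ring with an acetyl group at the para position, and C8 is triple-bonded to N6, which bears a formal plus charge. N6 is joined to C2, which carries one hydrogen and a formal minus charge. C2 is joined to C9, and C9 bears a cyano group and a double bond to C4, a methylene end. The reaction as drawn is `CC(=O)c1ccc([C:8]#[N+:6][CH-:2][C:9](C#N)=[CH2:4])cc1>>CC(=O)c1ccc([C:8]2=[N:6][CH:2]=[C:9](C#N)[CH2:4]2)cc1`.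

The step drawn here, read from left to right, is a 1,5-electrocyclisation of a C-vinyl nitrile ylide.

Read from the drawing, C8-C4 forms and closes a ring of the atoms C8, N6, C2, C9 and C4. C2-C9 rises to a double bond, and C9-C4 drops to a single bond. C8-N6 is drawn triple on the left and double on the right. Both formal charges are gone from the product.

The saddle point and the minima on both sides were optimised at B3LYP-D3(BJ)/def2-SVP, and every other level is a single point on those geometries. What does each level give for the climb? And what does each give for the step from end to end?

Here, what follows is electronic energy at B3LYP-D3(BJ)/def2-SVP in the gas phase, with each barrier counted from the minimum at the reactant end of the path, wherever nothing else is named. The geometry's own level comes first, with a barrier that comes to 10.6 kcal/mol above the minimum at the reactant end of the path, in electronic energy at B3LYP-D3(BJ)/def2-SVP in the gas phase. The first single point brings a barrier that comes to 10.9 kcal/mol above the minimum at the reactant end of the path, in electronic energy at B3LYP/6-31G(d)//B3LYP-D3(BJ)/def2-SVP in the gas phase. The second brings a barrier that comes to 9.2 kcal/mol above the minimum at the reactant end of the path, in electronic energy at B3LYP-D3(BJ)/6-31G(d)//B3LYP-D3(BJ)/def2-SVP in the gas phase. A different functional on a different basis set then offers a barrier that comes to 9.2 kcal/mol above the minimum at the reactant end of the path, in electronic energy at PBE0-D3(BJ)/def2-TZVP//B3LYP-D3(BJ)/def2-SVP in the gas phase. The last single point carries a barrier that comes to 8.6 kcal/mol above the minimum at the reactant end of the path, in electronic energy at ωB97M-V/def2-TZVP//B3LYP-D3(BJ)/def2-SVP in the gas phase.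

Now the ends of the path, in the same order of levels. The geometry's own level has a -46.9 kcal/mol reaction energy between the minima at the two ends of the path, in electronic energy at B3LYP-D3(BJ)/def2-SVP in the gas phase. The first single point brings a -47.7 kcal/mol reaction energy between the minima at the two ends of the path, in electronic energy at B3LYP/6-31G(d)//B3LYP-D3(BJ)/def2-SVP in the gas phase. The second brings a -49.3 kcal/mol reaction energy between the minima at the two ends of the path, in electronic energy at B3LYP-D3(BJ)/6-31G(d)//B3LYP-D3(BJ)/def2-SVP in the gas phase. The third offers a -52.8 kcal/mol reaction energy between the minima at the two ends of the path, in electronic energy at PBE0-D3(BJ)/def2-TZVP//B3LYP-D3(BJ)/def2-SVP in the gas phase. The last carries a -54.1 kcal/mol reaction energy between the minima at the two ends of the path, in electronic energy at ωB97M-V/def2-TZVP//B3LYP-D3(BJ)/def2-SVP in the gas phase.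

That leaves the shifts of the barrier against the geometry's own level, again in the same order. For the first single point, from B3LYP-D3(BJ)/def2-SVP to B3LYP/6-31G(d)//B3LYP-D3(BJ)/def2-SVP the barrier, counted from the minimum at the reactant end of the path, moves by 0.3 kcal/mol: the two values count as about the same; both barriers are in electronic energy in the gas phase. For the second, from B3LYP-D3(BJ)/def2-SVP to B3LYP-D3(BJ)/6-31G(d)//B3LYP-D3(BJ)/def2-SVP the barrier, counted from the minimum at the reactant end of the path, falls by 1.4 kcal/mol; both barriers are in electronic energy in the gas phase. For the third, from B3LYP-D3(BJ)/def2-SVP to PBE0-D3(BJ)/def2-TZVP//B3LYP-D3(BJ)/def2-SVP the barrier, counted from the minimum at the reactant end of the path, falls by 1.4 kcal/mol; both barriers are in electronic energy in the gas phase. For the last, from B3LYP-D3(BJ)/def2-SVP to ωB97M-V/def2-TZVP//B3LYP-D3(BJ)/def2-SVP the barrier, counted from the minimum at the reactant end of the path, falls by 2.0 kcal/mol; both barriers are in electronic energy in the gas phase.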